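`CC(=O)c1ccc([C:1]#[N+:4][CH-:2][C:9](C)=[CH2:8])cc1`

C1-C8 is the bond to be made in `CC(=O)c1ccc([C:1]#[N+:4][CH-:2][C:9](C)=[CH2:8])cc1>>CC(=O)c1ccc([C:1]2=[N:4][CH:2]=[C:9](C)[CH2:8]2)cc1`, and C1-N4, C2-C9 and C9-C8 are bonds whose drawn order changes. As drawn, from left to right, this step is a 1,5-electrocyclisation of a C-vinyl nitrile ylide. In the reactant, C1 carries a benzene ring with an acetyl group in the para position, and a triple bond joins C1 to N4. N4 bears the formal positive charge and has two bonded neighbours, C1 and C2. C2 bears the formal negative charge and one hydrogen, and a single bond joins it to C9. C9 carries a methyl group, and a double bond joins it to C8, a terminal methylene carbon with two hydrogens. The five atoms C1, N4, C2, C9 and C8 make up an open chain with C1 and C8 at its ends. C8 forms a new bond to C1, and a five-membered ring closes. C1-N4 drops to a double bond, C2-C9 rises to a double bond, and C9-C8 drops to a single bond. In the product, N4 and C2 carry no formal charge, and C8, now a ring carbon, is bonded to both C1 and C9. The two barriers are taken from the reactant at its lowest located minimum; one level serves throughout, B3LYP-D3(BJ)/def2-SVP in the gas phase, for geometries and harmonic frequencies too; in this class one molecule passes through the saddle point. Zero-point energy is what a molecule's vibrations keep at absolute zero; a barrier takes in its change from starting point to saddle point. In electronic energy the barrier is 12.7 kcal/mol, with zero-point energy 12.2 kcal/mol: this step's correction comes to -0.5 kcal/mol. Over 73 counted steps of the class: a median correction of -0.5 kcal/mol, -0.6 kcal/mol to -0.3 kcal/mol for four in five; this step's correction lies inside that range. With 0.5 kcal/mol taken off, the electronic barrier met the barrier with zero-point energy within 0.2 kcal/mol in at least four of five counted steps; the same serves for a further step of the class. Applied here the rule yields 12.2 kcal/mol, the calculation 12.2 kcal/mol; that leaves 0.0 kcal/mol, which is inside the margin.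

How often such an estimate holds was counted on some computed cases of the class; for further cases it may hold less often.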